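`C/[CH:6]=[N:1]/[C:5](C)(C)[CH3:4]`

The bond C4-N1 has to be made and the bond C5-C4 has to be broken in `C/[CH:6]=[N:1]/[C:5](C)(C)[CH3:4]>>C/[CH:6]=[N+:1](\[CH3:4])[C-:5](C)C`: what does this step do to the molecule, and what barrier does it carry? Sorted by what happens to the bonds, this step stands with steps that start from one molecule, from two public data sets, recomputed alike, in which likewise a carbon-nitrogen bond forms and a carbon-carbon bond breaks. The class takes in which changing bonds share an atom and leaves out all else in a structure; in size the members go up to 10 non-hydrogen atoms.

The reactant is an uncharged imine. C6 is the imine carbon: it bears one hydrogen and a methyl group and is joined by a double bond to N1. On its other side N1 carries a tert-butyl group, whose central carbon is C5. That carbon has no hydrogen and is bonded to N1 and to three methyl carbons, which are alike as drawn; the labelled one, C4, is the methyl group that takes part. The step is a shift of this methyl group between two neighbouring atoms: C5-C4 breaks and C4-N1 forms. At the saddle point three of the reacting atoms, C4, N1 and C5, form a ring, and C6 lies outside it. The product is an azomethine ylide, drawn with separated charges: N1 now bears C4 as a new methyl group and a formal positive charge, and C5, left with two methyl groups, bears a formal negative charge.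

The geometries come from B3LYP-D3(BJ)/def2-SVP; the barriers, electronic energies in the gas phase, count from the minimum at the reactant end of the path. Between B3LYP-D3(BJ)/def2-SVP and ωB97M-V/def2-TZVP this step's barrier moves by +5.9 kcal/mol: from 86.8 kcal/mol to 92.7 kcal/mol. Its class, 297 steps computed alike, has a median of -1.9 kcal/mol for that change, with eight of ten from -5.2 kcal/mol to +5.7 kcal/mol: this step lies over the upper end of that span. The class moves by -1.9 kcal/mol in the median, by less than its allowance; on a single step the median may help or not; the barrier at ωB97M-V/def2-TZVP of a next step computed alike is estimated by its barrier at B3LYP-D3(BJ)/def2-SVP with the class's median added, give or take 7.6 kcal/mol: in the class itself that held for eight of ten or more of the steps. Left as it stands, this step's 86.8 kcal/mol at B3LYP-D3(BJ)/def2-SVP lies 5.9 kcal/mol from its barrier at ωB97M-V/def2-TZVP; once the median is added the distance is 7.8 kcal/mol (the sum: 84.9 kcal/mol): outside the allowance; for this one step adding the median widens the miss. This step is one of the 297 steps counted.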